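`C[C:1](=O)[C:5](C)(C)/[C:9](O)=[CH:7]\C`

Four atoms carry every change in this step, and at the saddle point they form a ring of four atoms: C1, C5, C9 and C7. What do the drawn structures say about them? In the reactant `C[C:1](=O)[C:5](C)(C)/[C:9](O)=[CH:7]\C` the acetyl carbon C1 is bonded to C5, a carbon that also bears two methyl groups. C5 is bonded to C9, the carbon with the hydroxyl group, and C9 is joined by a double bond to C7, which holds one hydrogen and one methyl group. In the product `C[C:1](=O)[C@H:7](C)[C:9](O)=[C:5](C)C` the acetyl group stands on C7. So C1-C7 forms and C5-C1 breaks. C5-C9 rises to a double bond, and C9-C7 drops to a single bond. The acetyl group has moved from one end of the three-carbon chain C5, C9, C7 to the other, and the double bond has moved the opposite way.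

What has to be known before any height can be quoted for such a shift? From where the climb is counted, in which kind of energy, in which medium, and where the geometries were found. In this account barriers are counted from the minimum at the reactant end of the path; unless something else is named they are given in electronic energy, in the gas phase, at B3LYP-D3(BJ)/def2-SVP. The saddle point and the minima on both sides were optimised there, and every other level is a single point on those structures.

How high is the climb at the geometry's own level? The calculation finds a barrier of 48.9 kcal/mol in electronic energy above the minimum at the reactant end of the path at B3LYP-D3(BJ)/def2-SVP in the gas phase. Where does the path end relative to its start? The same treatment yields a reaction energy in electronic energy between the minima at the two ends of the path at B3LYP-D3(BJ)/def2-SVP in the gas phase that comes to -5.2 kcal/mol.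

How does the number read at another level? The first single point returns a barrier of 53.4 kcal/mol in electronic energy above the minimum at the reactant end of the path at M06-2X/def2-TZVP//B3LYP-D3(BJ)/def2-SVP in the gas phase. As for the shift, set against B3LYP-D3(BJ)/def2-SVP, M06-2X/def2-TZVP//B3LYP-D3(BJ)/def2-SVP raises the barrier, counted from the minimum at the reactant end of the path, by 4.5 kcal/mol, both in electronic energy in the gas phase. For the two ends of the path this level has a reaction energy in electronic energy between the minima at the two ends of the path at M06-2X/def2-TZVP//B3LYP-D3(BJ)/def2-SVP in the gas phase that comes to -4.0 kcal/mol.

And the remaining level? Here the computed result is a barrier of 54.4 kcal/mol in electronic energy above the minimum at the reactant end of the path at ωB97M-V/def2-TZVP//B3LYP-D3(BJ)/def2-SVP in the gas phase. It comes with a reaction energy in electronic energy between the minima at the two ends of the path at ωB97M-V/def2-TZVP//B3LYP-D3(BJ)/def2-SVP in the gas phase that comes to -4.2 kcal/mol. For the shift against the starting value, set against B3LYP-D3(BJ)/def2-SVP, ωB97M-V/def2-TZVP//B3LYP-D3(BJ)/def2-SVP raises the barrier, counted from the minimum at the reactant end of the path, by 5.5 kcal/mol, both in electronic energy in the gas phase.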